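Which bonds have to be made and broken in `C[C:8](C)=[N:3][CH2:4][N:2](C)C>>C[C:8](C)([N:3]=[CH2:4])[N:2](C)C`, and what becomes of its barrier from one kind of calculation to another?

The bond to be made is N2-C8, and the bond to be broken is C4-N2. Sorted by what happens to the bonds, this step stands with steps that start from one molecule, from a public data set, recomputed alike, in which likewise a carbon-nitrogen bond forms, a carbon-nitrogen bond breaks, a carbon-nitrogen single bond becomes a double bond and a carbon-nitrogen double bond becomes a single bond. Of a structure only the changing bonds, and which of them have an atom in common, decide on membership; 10 non-hydrogen atoms is the largest member's size.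

Let us take the reactant atom by atom. It is an open-chain imine with eight non-hydrogen atoms. C8 carries two methyl groups and a double bond to N3. N3 has one further neighbour, the methylene carbon C4, and C4 in turn is bonded to N2, the nitrogen of a dimethylamino group. So N2 and C8 stand at the two ends of a chain of four atoms, and no bond joins them yet. Reactant and product are isomers, both neutral as drawn, and the dimethylamino group has to pass from C4 to C8. At the saddle point the reacting atoms N2, C4, N3 and C8 form a ring of four atoms. C8-N3 drops to a single bond, and C4-N3 rises to a double bond. The product, `[CH2:4]=[N:3][C:8](C)(C)[N:2](C)C`, is again an imine, and what is new in it is the N2-C8 bond: C8 now bears two methyl groups, N2 and N3 on four single bonds, and C4 is a methylene end on a double bond to N3.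

Barriers from the minimum at the reactant end of the path, in electronic energy, in the gas phase, on geometries optimised at B3LYP-D3(BJ)/def2-SVP. From B3LYP-D3(BJ)/def2-SVP to ωB97M-V/def2-TZVP this step's barrier goes from 58.7 kcal/mol to 55.8 kcal/mol: by -2.9 kcal/mol. Among the 116 steps of its class computed alike the median move is -1.3 kcal/mol; between -3.4 kcal/mol and +0.4 kcal/mol lie eight of ten: this step lies inside that span. Here the allowance outweighs the class's median move, -1.3 kcal/mol; take the barrier at B3LYP-D3(BJ)/def2-SVP of a next step computed alike and add the median of its class; the barrier at ωB97M-V/def2-TZVP should lie within 2.1 kcal/mol of that: of the steps counted, eight of ten or more bear that out. This step's own barriers, 58.7 kcal/mol at B3LYP-D3(BJ)/def2-SVP and 55.8 kcal/mol at ωB97M-V/def2-TZVP, differ by 2.9 kcal/mol; with the median added the sum reads 57.4 kcal/mol and misses by 1.6 kcal/mol: within the allowance. This step is itself among the 116 steps counted.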